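The forecaster had the two reactants, `C=[C:4](C)[C:2](=O)O` and `C[NH:6]C`, the two products, `C[N:6](C)[C:2](=O)O` and `C=[CH:4]C`, and the list of bonds that change. It had no geometry and no energy of any kind. As drawn, C4 is the substituted carbon of the alkene and carries the carboxyl carbon C2, while N6 carries two methyl groups and H6. In the products N6 is bonded to C2, and the former H6 sits on C4. Two bonds form, H6-C4 and N6-C2, and two break, N6-H6 and C2-C4. The reacting atoms make a ring of four at the transition state.

The forecaster reasoned that the step amounts to a substitution at the carboxyl carbon with a vinyl carbanion as a very poor leaving group. It argued that the small ring would give the hydrogen transfer a poor angle. It thought that nothing was present that could stabilise a separation of charge. In the forecaster's view the carboxyl carbon should be a weak electrophile, because the hydroxyl oxygen and the neighbouring alkene would both donate into it. From these reasons it expected the barrier to be that of a four-centre exchange of sigma bonds at carbon, with the attraction between the partners expected to take a little off. On the position, the forecaster judged the two sides to be close in energy, and it expected a saddle point that is neither reactant-like nor product-like. The forecaster reasoned that nitrogen would have to bind to C2 substantially before the vinyl group could leave, so that C2-C4 should be clearly stretched. It pictured H6 in flight between an ammonium-like nitrogen and a developing carbanion, and it expected N6-H6 to be stretched as well.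

The RGD1 data set reports no path followed from this saddle point at a DFT level; it assigned the saddle point to this reaction with a trained classifier. The saddle point and the energies are the set's: electronic energies at B3LYP-D3/TZVP in the gas phase, each side as the set optimised it, each molecule on its own. Ours, at B3LYP-D3(BJ)/def2-SVP on the set's geometries, are the bond orders (Wiberg, IAO basis) and the IAO charges.

Geometry comes before energy in this account, and the two breaking bonds come before the forming ones. The optimised saddle point has N6-H6 at 1.21 Å at the transition state. On this bond to hydrogen: the forecast of 1.30 Å for N6-H6 came out 0.09 Å too long, which counts as a hit. The carbon-carbon bond that is given up appears as C2-C4 at 2.14 Å. The forecast of 1.95 Å for C2-C4 came out 0.19 Å too short. The two forming bonds complete the ring, with H6-C4 at 1.53 Å and N6-C2 at 1.57 Å.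

The bond orders describe the same picture in another currency. For the heavy-atom pair, N6-C2 has made 65% of its change in bond order, and C2-C4 has made 67% of its change in bond order. For the two bonds to hydrogen, N6-H6 has made 45% of its change in bond order, and H6-C4 has made 32% of its change in bond order. Across the ring, the four forming and breaking bonds have made 52% of their change in bond order on average. As to where the saddle point lies between the two sides, the blind forecast that the transition state would be central holds: the saddle point is central.

The energies remain. The balance of the two sides is a reaction energy that comes to -9.4 kcal/mol. At this level the step is more downhill than the forecaster's guess of two sides close in energy. For the way back the data set has a reverse barrier of 74.0 kcal/mol above the separate products. In the forward direction the saddle point stands at a barrier of 64.6 kcal/mol above the separate reactants. Against that figure, the blind forecast of 62.0 kcal/mol for the barrier came out 2.6 kcal/mol too low.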